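Two bonds have to change in `CCCc1ccc[c:9]([N+:2]#[C-:7])c1>>CCCc1ccc[c:9]([C:7]#[N:2])c1`: C9-C7 forms and C9-N2 breaks. Nothing else in the drawing changes its connections. On the left stands an aryl isocyanide: a benzene ring with a propyl group and an isocyano group, and one ring carbon between the two. The isocyano group is attached to the ring through N2 at C9, and C7 is its outer end. On the right stands the nitrile: the same ring, the propyl group in the same place, and the two-atom unit attached through C7, with N2 as its outer end.

The ring has six carbon atoms in both drawings. No atom enters or leaves, and the product is an isomer of the starting material. One molecule goes in and one comes out, with no second reagent in the equation. As drawn, N2 carries a formal positive charge and C7 a formal negative charge on the left, and both are neutral on the right. The triple bond of the two-atom unit stands in both drawings, so those two atoms stay joined from start to finish.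

What happens at C9 is a swap of partners. This ring carbon has two ring neighbours and one further atom, N2 on the left and C7 on the right. It gives up the nitrogen and takes the carbon at the outer end of the same group. The propyl chain holds no labelled atom, and none of its bonds change. How high is the pass between these two structures?

No structure was relaxed in a solvent: each number there rests on single points at the gas-phase geometries and is set against the gas phase; energies are electronic, at B3LYP-D3(BJ)/def2-SVP, the barrier counted from the minimum at the reactant end of the path; 0.5 kcal/mol or less counts as about the same. For this swap the calculation gives a barrier of 42.1 kcal/mol in the gas phase. With the conductor-like model, acetonitrile raises the barrier by 0.1 kcal/mol; toluene raises it by 0.1 kcal/mol: both count as about the same as in the gas phase. With SMD, acetonitrile lowers the barrier by 0.6 kcal/mol; toluene lowers it by 0.3 kcal/mol: the second counts as about the same as in the gas phase. The two continuum models part most for acetonitrile: SMD gives a barrier 0.7 kcal/mol lower than the conductor-like model. Charges are IAO charges. The labelled atoms are C9, the ring carbon that bears the group, N2, its nitrogen, and C7, its carbon; at them C9-C7 forms and C9-N2 breaks. At the transition state the labelled atoms bear about as much charge, signs aside, as at the reactant end of the path. Take 100 steps computed alike whose labelled atoms bear about as much charge, signs aside, at the transition state: acetonitrile in the conductor-like model lowers the barrier in 48 of them, leaves it about the same in 35 and raises it in 17; this step is among the 35 with about the same barrier; in SMD acetonitrile lowers this step's barrier.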